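What happens, atom by atom, when this sulfine meets this alkene, and what barrier does the step have?

Begin with the groups that sit around the reacting atoms in the drawing: `C[C:4](C)=[S+:6][O-:1].COC(=O)[C:2](SC)=[CH2:5]>>COC(=O)[C@:2]1(SC)[C:4](C)(C)[S:6][O:1][CH2:5]1`. As drawn, from left to right, this step is a 1,3-dipolar cycloaddition of a sulfine (a thiocarbonyl oxide) to an alkene.

Take the sulfine first, `C[C:4](C)=[S+:6][O-:1]`. Its carbon, C4, carries two methyl groups beside its double bond to sulfur, so this end of the molecule bears no hydrogen. That sulfur, S6, has a formal positive charge and is singly bonded to O1, which has a formal negative charge. The chain C4, S6, O1 is three atoms long. Its two ends, C4 and O1, are the atoms that take on new partners, and S6, in the middle, takes on none.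

The alkene, `COC(=O)[C:2](SC)=[CH2:5]`, has two different ends. One alkene carbon, C2, carries two substituents: a methyl ester group, joined through its carbonyl carbon, and a methylthio group, joined through sulfur. The other, C5, is a methylene end with two hydrogens. The drawing pairs the substituted carbon C2 with C4, the carbon that holds the two methyl groups, and it pairs the methylene end C5 with O1.

Two bonds form, then: C4-C2 and O1-C5. C4-S6 drops to a single bond, and C2-C5 drops to a single bond.

What is new in the product, `COC(=O)[C@:2]1(SC)[C:4](C)(C)[S:6][O:1][CH2:5]1`, is a saturated ring of five atoms, C2, C4, S6, O1 and C5, with sulfur and oxygen side by side. C2 now bears the ester and methylthio groups beside its two ring bonds and is a stereocentre, and the molecule carries formal charges on none of its atoms.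

Barriers from the separated molecules, in electronic energy, in the gas phase, on geometries optimised at B3LYP-D3(BJ)/def2-SVP. This step's barrier reads 5.6 kcal/mol at B3LYP-D3(BJ)/def2-SVP and 18.2 kcal/mol at ωB97M-V/def2-TZVP, a move by +12.6 kcal/mol. The class's own record, 423 steps computed alike: a median move of +11.7 kcal/mol, eight of ten from +10.7 kcal/mol to +12.6 kcal/mol: this step lies at the upper edge of that span. The barrier at B3LYP-D3(BJ)/def2-SVP with the class's median added came within 1.0 kcal/mol of the barrier at ωB97M-V/def2-TZVP in eight of ten or more of these steps: allow for as much on a next step of the class. Held against this step: the sum, 17.3 kcal/mol, lies 0.9 kcal/mol from the barrier at ωB97M-V/def2-TZVP, 18.2 kcal/mol: inside the allowance.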